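The two partners are `C[C:6](O)=[O:4]` and `C[C:3]#[C:8]N`. In the acid, C6 carries a methyl group and a hydroxyl group and is doubly bonded to O4. In the alkyne, C8 carries the amino group and C3 a methyl group, and a triple bond joins the two carbons. The product `C[C:3]1=[C:8](N)[C:6](C)(O)[O:4]1` contains a ring of four atoms in which C6 has become a tetrahedral carbon that still bears its methyl and hydroxyl groups. To reach it, C6-C8 forms and O4-C3 forms. C6-O4 drops to a single bond, and C8-C3 is drawn as a double bond in the product. At the transition state the reacting atoms form a ring of four atoms.

The forecaster reasoned that the amino group pushes electron density toward C3 and leaves C8 with a partial positive charge. It reasoned that C6 is the electrophilic end of the carbonyl group and O4 the electron-rich end. To the forecaster, the two new bonds would then pair like with like. The forecaster concluded that neither bond alone could lead to a stabilised charge-separated intermediate, so that the path should run in one stage through a four-centre arrangement. Such an addition was expected to be costly, and the forecaster guessed the barrier on those grounds. The forecaster argued that C6-C8 would change before O4-C3, because the oxygen lone pair would have to engage a carbon that it thought electron-rich. The transition state was expected to be central.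

Following the path calls for two conventions. For the energies, barriers are counted from the complex of the two partners; unless something else is named they are given in electronic energy, in the gas phase, at B3LYP-D3(BJ)/def2-SVP. For the bonds, the bond orders are of Wiberg's kind, in the IAO basis and the charges are IAO charges.

The place to begin is the reactant end of the stretch, with the two contacts that are to become bonds: at 4% of the stretch of the path in which the bonds change the electronic energy at B3LYP-D3(BJ)/def2-SVP in the gas phase is 37.2 kcal/mol above the complex of the two partners, with C6-C8 at 2.17 Å (bond order 0.09), O4-C3 at 2.29 Å (0.02). What to look at next is the top of the profile, again through the same two contacts and their bond orders. There, at 38% of that stretch the energy is 59.2 kcal/mol, with C6-C8 at 1.85 Å (bond order 0.46), O4-C3 at 2.07 Å (0.23). In the optimised saddle point, at the transition state, O4-C3 is less advanced than C6-C8.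

The climb comes out as a barrier of 59.2 kcal/mol in electronic energy above the complex of the two partners at B3LYP-D3(BJ)/def2-SVP in the gas phase. Single-point energies on the same geometries yield a barrier of 59.1 kcal/mol in electronic energy above the complex of the two partners at ωB97M-V/def2-TZVP//B3LYP-D3(BJ)/def2-SVP in the gas phase. As to the height, the blind forecast of 38.0 kcal/mol for the barrier in electronic energy above the complex of the two partners at B3LYP-D3(BJ)/def2-SVP in the gas phase lies 21.2 kcal/mol under the calculated value.

The blind forecast that the path would run in one stage holds: the path runs in one stage. On the location of the saddle point along the stretch, the forecast that the transition state would be central does not hold: judged by how far the bond changes have come, the transition state is early. Concerning the sequence of the two new bonds, the forecast that C6-C8 would change before O4-C3 along the path has the numbers leaning in its favour: they put C6-C8 ahead, though not by enough on every measure for a firm call.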